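`Fc1ccccc1[C:4]#[N+:5][S-:1].O=C[CH:9]=[CH2:2]>>O=C[C@H:9]1[S:1][N:5]=[C:4](c2ccccc2F)[CH2:2]1`

`Fc1ccccc1[C:4]#[N+:5][S-:1].COC(=O)[CH:9]=[CH2:2]>>COC(=O)[C@@H:9]1[S:1][N:5]=[C:4](c2ccccc2F)[CH2:2]1`

The pair shown is made of two reactions of a single class: each time, from left to right as drawn, a 1,3-dipolar cycloaddition of a nitrile sulfide to an alkene.

The formyl member and the methoxycarbonyl member start from the same nitrile sulfide: a chain of C4, N5 and S1, with C4 triple-bonded to N5, a positive formal charge on N5 and a negative one on S1, and C4 carrying a benzene ring with fluorine on the position next to the point of attachment. Its partner on the left-hand side is an alkene in each case, with a bare methylene end, C2, and a second alkene carbon, C9. On the right-hand side of each reaction stands one molecule, a five-membered ring with one sulfur, one nitrogen and three carbons. Two new bonds make that ring, the same in both members: C4-C2 forms, and S1-C9 forms. No bond is lost outright between any two atoms. C2-C9 drops to a single bond, C4-N5 is drawn double on the right-hand side where the left-hand side has it triple, and the formal charges on N5 and S1 are gone. The one group that differs sits on C9: a formyl group in the formyl member, a methoxycarbonyl group in the methoxycarbonyl member. C9 is one of the atoms whose bonds change, so the group stands directly on a reacting atom. On the left-hand side it is attached to the alkene carbon at the other end from the methylene; on the right-hand side it stands on the ring carbon bonded to S1 and C2.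

What is compared throughout is the electronic reaction energy in the gas phase; reactants and products keep the structures optimised at B3LYP-D3(BJ)/def2-SVP, at whichever level their energy is computed; a reaction energy is, for both members, the difference between the separate, relaxed molecules of the two sides, left-hand side subtracted from right-hand side; two reaction energies within 1.0 kcal/mol of each other are too close to call; otherwise the more negative one is named as the lower.

At B3LYP-D3(BJ)/def2-SVP the formyl member shows a reaction energy of -43.7 kcal/mol, the methoxycarbonyl member one of -44.3 kcal/mol: a difference of 0.6 kcal/mol, too close to call.

The formyl member has a reaction energy of -39.5 kcal/mol at B3LYP-D3(BJ)/def2-TZVP, the methoxycarbonyl member one of -40.6 kcal/mol; the methoxycarbonyl member's reaction energy is the lower of the two, by 1.1 kcal/mol.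

The difference, the methoxycarbonyl member's reaction energy less the formyl member's, is itself a reaction energy: that of a formal exchange, the methoxycarbonyl member's reaction run forwards and the formyl member's run backwards.

As the level changes, the formyl member's reaction energy shifts by +4.2 kcal/mol, the methoxycarbonyl member's by +3.7 kcal/mol: the difference goes from -0.6 kcal/mol to -1.1 kcal/mol, a change of 0.5 kcal/mol.

The count for this class covers 1,131 pairs built from 621 reactions: the median shift of a reaction energy is 3.6 kcal/mol in size, the median change of a difference 0.5 kcal/mol; eight in ten differences change by 1.1 kcal/mol or less; for the 879 pairs that can be ranked at B3LYP-D3(BJ)/def2-SVP, the ranking at B3LYP-D3(BJ)/def2-TZVP is the same in 820, reversed in none and too close to call in 59; this pair is one of the pairs counted for the class.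

If a further pair from the class is to be judged, no correction is applied: the difference at B3LYP-D3(BJ)/def2-SVP is taken over at B3LYP-D3(BJ)/def2-TZVP, and eight times out of ten that misses by 1.1 kcal/mol or less; in 820 of the 879 ranked pairs the lower member stays the same; single reaction energies are shifted at least twice as much, 3.6 kcal/mol against 0.5 kcal/mol in the median; the 1.1 kcal/mol reflects how the differences scatter, not how accurate either level is.

In this pair the difference changes by 0.5 kcal/mol, within the rule's 1.1 kcal/mol; no ranking can be given at B3LYP-D3(BJ)/def2-SVP; at B3LYP-D3(BJ)/def2-TZVP the methoxycarbonyl member is the lower.

How often such an estimate holds was counted on some computed cases of the class; for further cases it may hold less often.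

The reaction energies are better taken from ωB97M-V/def2-TZVP, which on the same geometries gives -51.5 kcal/mol for the formyl member and -52.1 kcal/mol for the methoxycarbonyl member.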